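Which groups sit on the atoms that react in `C[C:4](C)(C)[NH:8][C:9](N)=[O:5]>>[H]/[N:8]=[C:9](\N)[O:5][C:4](C)(C)C`? C4 belongs to a tert-butyl group: it carries three methyl groups, bears no hydrogen, and has N8 as its fourth neighbour. N8 carries one hydrogen and joins C4 to C9. C9 is the carbonyl carbon of a urea: O5 is doubly bonded to it, and its third neighbour is an amino group with two hydrogens. O5 has no neighbour but C9. The reactant is tert-butylurea, a single molecule.

A carbon-oxygen bond forms, a carbon-nitrogen bond breaks, a carbon-nitrogen single bond becomes a double bond and a carbon-oxygen double bond becomes a single bond: this step and the other members of its class, steps that start from one molecule, taken from two public data sets and computed anew, share this pattern of bonds. The sorting looks at the changing bonds and at which of them share an atom, at nothing beyond in the molecule; the members hold up to 10 non-hydrogen atoms.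

Which bonds change between these labelled atoms? In the reactant C4 and O5 stand three bonds apart, through N8 and C9. C4-N8 breaks and C4-O5 forms. N8-C9 rises to a double bond and C9-O5 drops to a single bond.

What do the reacting atoms make at the saddle point? There C4, N8, C9 and O5 form a ring of four atoms.

What is new in the product? O5 now bears the tert-butyl group and joins it to C9 through two single bonds. N8, with its hydrogen, is now an imine nitrogen, doubly bonded to C9. The product is an isourea.

In this class one molecule passes through the saddle point; its barriers here are measured from the minimum at the reactant end of the path, at B3LYP-D3(BJ)/def2-SVP, on that level's own geometries and harmonic frequencies, the gas ideal at 1 atm, 298.15 K. A free energy of activation holds more than the electronic barrier: the changes in zero-point energy and thermal enthalpy, and the entropy change times minus the temperature. In free energy the barrier of this step reads 69.9 kcal/mol, in electronic energy 72.8 kcal/mol: they differ by the correction, -2.9 kcal/mol. -0.4 kcal/mol is the entropy term by itself: translation and nearly all rotation of the single molecule carry through to the saddle point unchanged. 111 of this class's steps give a median correction of -2.3 kcal/mol; their middle four fifths span -3.1 kcal/mol to -1.1 kcal/mol; the step told here lies inside that range. The rule to carry over: electronic barrier less 2.3 kcal/mol gives the barrier in free energy, within 1.2 kcal/mol for at least four in five counted steps. The rule's answer for this step is 70.5 kcal/mol, the calculated barrier 69.9 kcal/mol; they part by 0.6 kcal/mol: inside the margin.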